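As drawn, the azide `COC(=O)[N:4]=[N+:6]=[N-:8]` carries the ester group directly on N4, while N6 stands in the middle of the chain with a formal positive charge and N8 ends it with a formal negative charge and no substituent. The alkene `COC[CH:5]=[CH2:3]` has the methoxymethyl group on C5, and C3 is an unsubstituted methylene end. The azide can add across the alkene in two orientations, and both close a five-membered ring.

One is the substituted carbon at terminal nitrogen path, `COC(=O)[N:4]=[N+:6]=[N-:8].COC[CH:5]=[CH2:3]>>COC[C@@H:5]1[N:8]=[N:6][N:4](C(=O)OC)[CH2:3]1`, which leads to `COC[C@H:5]1[CH2:3][N:4](C(=O)OC)[N:6]=[N:8]1`. In it N4-C3 forms and N8-C5 forms. The other is the substituted carbon at substituted nitrogen path, `COC(=O)[N:4]=[N+:6]=[N-:8].COC[CH:5]=[CH2:3]>>COC[C@@H:5]1[N:4](C(=O)OC)[N:6]=[N:8][CH2:3]1`, which leads to `COC[C@H:5]1[CH2:3][N:8]=[N:6][N:4]1C(=O)OC`. Here N4-C5 forms and N8-C3 forms. The ester-bearing N4 ends up bonded to C5 in this product, next to the methoxymethyl group, and to C3 in the other. In both products C3-C5 drops to a single bond and N4-N6 drops to a single bond.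

The forecaster reasoned that the ester group would draw electron density out of the azide and lower its empty orbital. The governing interaction should then be the filled orbital of the alkene meeting that empty orbital. The forecaster expected the empty orbital to be concentrated on N8 and the filled orbital to have its larger lobe on C3. That matching would pair N8 with C3 and N4 with C5. The forecaster thought that the ester-bearing N4 beside the carbon with the methoxymethyl group would cost some repulsion, but it judged that this penalty would give way to the orbital matching. The forecaster argued that partial positive charge at C5 would be stabilised by the adjacent ether carbon and would point the same way. The forecaster expected that the substituted carbon at substituted nitrogen path would have the lower barrier, and it guessed a figure for the gap.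

Energies are given in electronic energy at ωB97M-V/def2-TZVP//B3LYP-D3(BJ)/def2-SVP in the gas phase, unless something else is named, and a barrier is counted from the separated molecules. Concerning the ordering of the two paths, the blind forecast that the substituted carbon at substituted nitrogen path would have the lower barrier holds: the barrier in electronic energy above the separated molecules at ωB97M-V/def2-TZVP//B3LYP-D3(BJ)/def2-SVP in the gas phase on the substituted carbon at terminal nitrogen path, 20.5 kcal/mol, is higher than that on the substituted carbon at substituted nitrogen path, 18.1 kcal/mol. The blind forecast of 2.5 kcal/mol for the gap by which the substituted carbon at substituted nitrogen path would lie below the other, both barriers taken in electronic energy above the separated molecules at ωB97M-V/def2-TZVP//B3LYP-D3(BJ)/def2-SVP in the gas phase, came out 0.1 kcal/mol too large, which counts as a hit. The substituted carbon at substituted nitrogen path is favoured over the substituted carbon at terminal nitrogen path, of the paths computed, and the barrier in electronic energy above the separated molecules at ωB97M-V/def2-TZVP//B3LYP-D3(BJ)/def2-SVP in the gas phase of the substituted carbon at terminal nitrogen path lies 2.4 kcal/mol above that of the substituted carbon at substituted nitrogen path.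

For the transition states themselves, bond orders are Wiberg bond orders in the IAO basis, at B3LYP-D3(BJ)/def2-SVP. Each of them holds the reacting atoms in a ring of five atoms. N4-C3 has made 32% of its change in bond order at the transition state of the substituted carbon at terminal nitrogen path, and N8-C5 has made 35% of its change in bond order. The calculation also assigns a synchronicity of 0.94 at the transition state of the substituted carbon at terminal nitrogen path. On the rival path, N4-C5 has made 31% of its change in bond order at the transition state of the substituted carbon at substituted nitrogen path, and N8-C3 has made 39% of its change in bond order. Beside these stands a synchronicity of 0.89 at the transition state of the substituted carbon at substituted nitrogen path. Set side by side, the mean share of their change in bond order that the two forming bonds have made at the transition state of the substituted carbon at substituted nitrogen path, 35%, and that at the transition state of the substituted carbon at terminal nitrogen path, 34%, are about the same. The transition state is early in both paths.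

For the products, the reaction energy in electronic energy between the separate, relaxed molecules of the two sides at ωB97M-V/def2-TZVP//B3LYP-D3(BJ)/def2-SVP in the gas phase on the substituted carbon at substituted nitrogen path, -34.0 kcal/mol, and that on the substituted carbon at terminal nitrogen path, -33.1 kcal/mol, are about the same. Finally, the barrier in electronic energy above the separated molecules at B3LYP-D3(BJ)/def2-SVP in the gas phase on the substituted carbon at substituted nitrogen path, 10.6 kcal/mol, is lower than that on the substituted carbon at terminal nitrogen path, 13.4 kcal/mol.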